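In `[CH:8]#[N+:1][S-:2].C[C:3](C)=[CH:7]CC#N>>C[C:3]1(C)[CH:8]=[N:1][S:2][C@@H:7]1CC#N`, C3 carries two methyl groups, C7 carries one hydrogen and a methylene that leads on to a cyano group, and C8 carries one hydrogen at the end of the chain C8, N1, S2. N1 bears the formal plus charge and S2 the formal minus charge. C3 and C7 are the two ends of the alkene double bond.

The step drawn here, read from left to right, is a 1,3-dipolar cycloaddition of a nitrile sulfide to an alkene.

The new bonds are C8-C3 and S2-C7. C3-C7 drops to a single bond, and C8-N1 goes from triple to double as drawn. The product is a five-membered ring with one nitrogen and one sulfur in it, and the cyano group stays outside that ring.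

The forecaster reasoned that this dipole would react readily with this alkene. It thought that the two methyl groups on C3 would help C8 bond there (probably a mistake, as they tend to steer C8 to C7 instead), but it also expected them to get in the way somewhat. The forecaster judged that the cyano group would have little electronic effect. From these points the forecaster inferred a figure for the barrier. For the energy of the whole step, two strong new bonds would replace two pi bonds. The forecaster argued that one of those pi bonds would belong to a high-energy dipole. It expected the step to be strongly exothermic.

For the figures that come now, barriers are counted from the separated molecules; unless something else is named they are given in electronic energy, in the gas phase, at ωB97M-V/def2-TZVP//B3LYP-D3(BJ)/def2-SVP. The calculation finds a barrier of 10.6 kcal/mol in electronic energy above the separated molecules at ωB97M-V/def2-TZVP//B3LYP-D3(BJ)/def2-SVP in the gas phase. The blind forecast of 11.0 kcal/mol for the barrier in electronic energy above the separated molecules at ωB97M-V/def2-TZVP//B3LYP-D3(BJ)/def2-SVP in the gas phase lies 0.4 kcal/mol over the calculated value and counts as a hit.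

Next in line stands a barrier of 12.0 kcal/mol in electronic energy with zero-point energy above the separated molecules at ωB97M-V/def2-TZVP//B3LYP-D3(BJ)/def2-SVP in the gas phase. Going from electronic energy to electronic energy with zero-point energy at B3LYP-D3(BJ)/def2-SVP in the gas phase raises the barrier, counted from the separated molecules, by 1.4 kcal/mol.

The enthalpy of activation is the heat content of the saddle point minus that of the starting molecules, with vibration and thermal motion counted in. Here the step has a barrier of 11.1 kcal/mol in enthalpy above the separated molecules at ωB97M-V/def2-TZVP//B3LYP-D3(BJ)/def2-SVP in the gas phase. Going from electronic energy to enthalpy at B3LYP-D3(BJ)/def2-SVP in the gas phase moves the barrier, counted from the separated molecules, by 0.5 kcal/mol, which counts as about the same.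

Free energy brings a barrier of 23.8 kcal/mol in free energy (harmonic, 1 atm) above the separated molecules at ωB97M-V/def2-TZVP//B3LYP-D3(BJ)/def2-SVP in the gas phase. Going from electronic energy to free energy (harmonic, 1 atm) at B3LYP-D3(BJ)/def2-SVP in the gas phase raises the barrier, counted from the separated molecules, by 13.2 kcal/mol. Treating the low modes after Grimme gives a barrier of 23.8 kcal/mol in free energy (low modes after Grimme, 1 atm) above the separated molecules at ωB97M-V/def2-TZVP//B3LYP-D3(BJ)/def2-SVP in the gas phase. Changing the standard state gives a barrier of 21.9 kcal/mol in free energy (harmonic, 1 M) above the separated molecules at ωB97M-V/def2-TZVP//B3LYP-D3(BJ)/def2-SVP in the gas phase. With both changes in place, the step shows a barrier of 21.9 kcal/mol in free energy (low modes after Grimme, 1 M) above the separated molecules at ωB97M-V/def2-TZVP//B3LYP-D3(BJ)/def2-SVP in the gas phase.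

Now the same structures at other levels. Keeping the structures of the saddle point and of the minima on both sides as B3LYP-D3(BJ)/def2-SVP gave them, the barrier in electronic energy above the separated molecules in the gas phase is 5.8 kcal/mol at B3LYP-D3(BJ)/def2-SVP, 9.6 kcal/mol at M06-2X/6-311+G(d,p), 11.0 kcal/mol at ωB97X-D/6-311+G(d,p), 9.9 kcal/mol at ωB97X-D/def2-SVP and 10.6 kcal/mol at ωB97M-V/def2-TZVP. Taking the levels one at a time, in electronic energy in the gas phase, the change from B3LYP-D3(BJ)/def2-SVP to M06-2X/6-311+G(d,p)//B3LYP-D3(BJ)/def2-SVP raises the barrier, counted from the separated molecules, by 3.8 kcal/mol. Next, in electronic energy in the gas phase, the change from B3LYP-D3(BJ)/def2-SVP to ωB97X-D/6-311+G(d,p)//B3LYP-D3(BJ)/def2-SVP raises the barrier, counted from the separated molecules, by 5.2 kcal/mol. Then, in electronic energy in the gas phase, the change from B3LYP-D3(BJ)/def2-SVP to ωB97X-D/def2-SVP//B3LYP-D3(BJ)/def2-SVP raises the barrier, counted from the separated molecules, by 4.1 kcal/mol.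

That leaves where the step leads. The geometry's own level returns a reaction energy of -39.4 kcal/mol in electronic energy between the minima at the two ends of the path at B3LYP-D3(BJ)/def2-SVP in the gas phase. The step has a reaction energy of -48.1 kcal/mol in electronic energy between the minima at the two ends of the path at ωB97M-V/def2-TZVP//B3LYP-D3(BJ)/def2-SVP in the gas phase. The separate molecules show a reaction energy of -52.1 kcal/mol in electronic energy between the separate, relaxed molecules of the two sides at ωB97M-V/def2-TZVP//B3LYP-D3(BJ)/def2-SVP in the gas phase. The blind forecast of -47.0 kcal/mol for the reaction energy in electronic energy between the separate, relaxed molecules of the two sides at ωB97M-V/def2-TZVP//B3LYP-D3(BJ)/def2-SVP in the gas phase lies 5.1 kcal/mol over the calculated value.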